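In `c1ccc([N-:3][N+:4]#[CH:8])cc1.CCO[C:5]#[CH:1]>>CCO[c:5]1[n:3](-c2ccccc2)[n:4][cH:8][cH:1]1`, a phenyl ring sits on N3 and an ethoxy group on C5, while C8 and C1 each carry one hydrogen. As drawn, from left to right, this step is a 1,3-dipolar cycloaddition of a nitrile imine to an alkyne. The left-hand molecule is the nitrile imine `[CH:8]#[N+:4][N-:3]c1ccccc1`, an open chain of three heavy atoms: N3 bears a formal negative charge, N4 bears a formal positive charge, and a triple bond joins N4 to C8. N4 carries no substituent and is bonded only to N3 and C8. Its partner `[CH:1]#[C:5]OCC` is an alkyne with a triple bond between C5 and C1; the oxygen of the ethoxy group is bonded directly to C5, and C1 is the terminal carbon. On the right stands one neutral molecule, `CCO[c:5]1[cH:1][cH:8][n:4][n:3]1-c1ccccc1`, a pyrazole: a ring of five atoms in the sequence N3, N4, C8, C1, C5. Two bonds are new on the product side, C8-C1 and N3-C5, each joining an end of the nitrile imine to an end of the alkyne. Neither C8-N4 nor C1-C5 remains a triple bond on the product side. The two formal charges are gone as well. N3 is now bonded to three atoms: N4, C5 and a carbon of the phenyl ring. A reaction energy is the difference between the separate, relaxed molecules of the two sides; one set of geometries, optimised at B3LYP-D3(BJ)/def2-SVP, serves both levels; the comparison is of electronic energies in the gas phase. This step's reaction energy is -112.7 kcal/mol at M06-2X/def2-TZVP and -117.5 kcal/mol at ωB97M-V/def2-TZVP; the shift is -4.8 kcal/mol. Among the 384 steps counted for this class, the median shift is -4.0 kcal/mol and eight of ten fall between -5.1 kcal/mol and -3.1 kcal/mol; this step, one of those counted, lies inside that span. For a further step of this class, take 4.0 kcal/mol off the value at M06-2X/def2-TZVP, and the result estimates that step's reaction energy at ωB97M-V/def2-TZVP; 1.1 kcal/mol is the margin (how far that span reaches from its median); that margin is on the change of level alone. On this step: -112.7 kcal/mol less 4.0 kcal/mol gives -116.7 kcal/mol, against -117.5 kcal/mol at ωB97M-V/def2-TZVP; the two values lie 0.8 kcal/mol apart, inside the margin.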